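Let us put on the board what the forecaster saw: `COC(=O)[C:7]1=[C:6](Cl)[CH2:9][C:5](=O)[O:8][CH2:3]1>>COC(=O)[C:7]([C:6](Cl)=[CH2:9])=[CH2:3].O=[C:5]=[O:8]`. As drawn, from left to right, this step is a retro-hetero-Diels-Alder loss of carbon dioxide from a 3,6-dihydro-2-pyranone to a diene. The forecaster reasoned that both breaking ring bonds should cleave at the same time.

What does the drawing give us to work with? Let us stay with it a moment. The ring has six atoms: C7, C6, C9, C5, O8 and C3. C7 carries the methyl ester group, C6 carries the chlorine, and the ring double bond joins these two. C9 is a methylene between C6 and the ring carbonyl carbon C5. C3 is a methylene between C7 and the ring oxygen O8. Two ring bonds break on the way to the right-hand side: C9-C5 and C3-O8. C5 leaves with O8 and its carbonyl oxygen as carbon dioxide, and O8-C5 rises to a double bond. The four carbons that stay make up the diene: C9-C6 rises to a double bond, C7-C3 rises to a double bond, and C6-C7 drops to a single bond. The right-hand side therefore holds two molecules, the diene with its chlorine on C6 and its ester on C7, and carbon dioxide.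

The forecaster reasoned that two strong single bonds are paid for with a moderate gain in pi bonding. It expected the conjugating ester and the chlorine to ease the barrier modestly. The forecaster guessed one figure for that barrier. The forecaster expected a central saddle point, with each breaking bond about midway along its breaking. It expected the carbon-oxygen bond to be shorter than the carbon-carbon bond at that point, and it guessed a length for each.

We leave all of this on the left of the board and write the calculation on the right, one item at a time. We take the two lengths separately, the carbon-carbon bond to begin with. Here the calculation has C9-C5 measuring 1.52 Å at the reactant end of the path, and then C9-C5 measuring 1.83 Å at the transition state. The forecast of 2.25 Å for C9-C5 is 0.42 Å longer than the calculated value. The carbon-oxygen bond comes next. The optimised structures give C3-O8 measuring 1.43 Å at the reactant end of the path, and then C3-O8 measuring 2.16 Å at the transition state. The forecast of 2.05 Å for C3-O8 is 0.11 Å shorter than the calculated value and counts as a hit. But the forecast that the carbon-oxygen bond would be shorter than the carbon-carbon bond at the saddle point does not hold.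

For the electrons we need a scale. The charges are IAO charges and the bond orders are of Wiberg's kind, in the IAO basis, at B3LYP-D3(BJ)/def2-SVP. The two breaking bonds carry a C9-C5 bond order of 0.55 at the transition state and a C3-O8 bond order of 0.28. Around the rest of the ring we find a C9-C6 bond order of 1.33, a C7-C3 bond order of 1.48 and an O8-C5 bond order of 1.54. Between C6 and C7 there is a C6-C7 bond order of 1.29. The ring oxygen O8 has a charge of -0.32 e on O8 at the reactant end of the path, and then a charge of -0.42 e on O8 at the transition state. At C3 we have a charge of -0.05 e on C3 at the reactant end of the path, and then a charge of -0.08 e on C3 at the transition state.

How far along are the two breaking bonds? C9-C5 stands at 43% of its change in bond order, and C3-O8 stands at 71% of its change in bond order. The two breaking bonds have made 57% of their change in bond order on average. The blind forecast that the transition state would be central holds: the saddle point is central. On the sequence, along the path C3-O8 changes before C9-C5. The forecast that both bonds would cleave at the same time does not hold. The path runs in one stage.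

We wipe nothing from the board and turn to the energy. What follows is electronic energy at M06-2X/def2-TZVP on geometries from B3LYP-D3(BJ)/def2-SVP in the gas phase wherever nothing else is named, with each barrier counted from the minimum at the reactant end of the path. Each end of the path has its own energy, and we ask how the two compare. Setting them side by side, we have a -0.3 kcal/mol reaction energy in electronic energy between the minima at the two ends of the path at M06-2X/def2-TZVP//B3LYP-D3(BJ)/def2-SVP in the gas phase. Next we ask how far a surrounding continuum moves the climb. Going from the gas phase to a conductor-like polarizable continuum model of acetonitrile at B3LYP-D3(BJ)/def2-SVP, in electronic energy, lowers the barrier, counted from the reactant at its lowest located minimum, by 1.1 kcal/mol. Going from the gas phase to the SMD (solvation model based on density) continuum model of toluene at B3LYP-D3(BJ)/def2-SVP, in electronic energy, moves the barrier, counted from the reactant at its lowest located minimum, by 0.1 kcal/mol, which counts as about the same. Now the height itself, at each of the methods we have on the board. With the saddle point and the minima on both sides kept as optimised at B3LYP-D3(BJ)/def2-SVP, the barrier in electronic energy above the minimum at the reactant end of the path in the gas phase comes to 41.1 kcal/mol at B3LYP-D3(BJ)/def2-SVP, 46.6 kcal/mol at M06-2X/6-311+G(d,p), 46.6 kcal/mol at PBE0-D3(BJ)/def2-SVP, 48.7 kcal/mol at ωB97X-D/def2-SVP and 47.4 kcal/mol at M06-2X/def2-TZVP. The blind forecast of 38.0 kcal/mol for the barrier in electronic energy above the minimum at the reactant end of the path at M06-2X/def2-TZVP//B3LYP-D3(BJ)/def2-SVP in the gas phase lies 9.4 kcal/mol under the calculated value.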